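On seeing `c1ccc(cc1)-c1cc2c([C@H]3C(C)(C)C[C@H](O)[N:3]3CCC[CH2:7][Br:9])c[nH]c2c(c1)C(=O)N>>C1[C@@H]([N+:3]2([CH2:7]CCC2)[C@@H](c2c3c([nH]c2)c(cc(-c2ccccc2)c3)C(N)=O)C1(C)C)O.[Br-:9]`, the forecaster reasoned that two neutral centres would become a cation and an anion. The forecaster concluded that the cost of separating these charges would outweigh every other feature of the step. Read left to right, the step is a cyclisation in which an amine displaces bromide from its own chain. The reactant holds a five-membered ring, with a four-carbon arm on its nitrogen that ends in bromine. The product has a second five-membered ring that shares this nitrogen with the original ring. N3 bears a formal positive charge in the product, and bromide is a separate anion. Two bonds change: N3-C7 forms and C7-Br9 breaks.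

The forecaster argued that several features would ease the closure. Bromide should be a good leaving group, and the forecaster reasoned that the primary carbon C7 would be open to attack. Closing a five-membered ring was expected to cost little entropy, and the forecaster thought the bend imposed by the tether would be tolerable. Other features should raise the barrier. The forecaster argued that the groups flanking N3 would shield it, and it reasoned that the adjacent hydroxyl group would make the lone pair less nucleophilic. The forecaster assumed that the hydroxyl hydrogen or the indole hydrogen could reach the departing bromide and offset part of the charge cost. The forecaster pictured a late transition state, and it expected the carbon-bromine bond to be well stretched while the forming nitrogen-carbon bond would be well developed. From this weighing the forecaster inferred one figure for the barrier and one for each of the two changing distances.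

A neural network potential named OrbMol v2 supplied geometries and energies. The zero is the path's first minimum, in gas-phase free energy (298 K, 1 atm, Grimme's treatment of low modes), unless noted. For this ring closure the calculation shows a barrier that comes to 21.9 kcal/mol; the blind forecast of 23.0 kcal/mol for the barrier was 1.1 kcal/mol too high. The energy balance of the step shows a reaction energy that comes to -10.7 kcal/mol from one end of the path to the other, the products staying together as an ion pair. The path was followed from one starting conformer.

For the bonds, the bond orders are Wiberg values, computed with GFN2-xTB. The reactant has C7-Br9 at 1.96 Å at the reactant end of the path. The saddle point shows a C7-Br9 separation of 2.46 Å at the transition state; the forecast of 2.55 Å for C7-Br9 proved 0.09 Å too long. For the same bond the calculation assigns a bond order of 0.57 for C7-Br9. The product has N3-C7 of length 1.52 Å in the path's last minimum. The saddle point carries a bond order of 0.29 for N3-C7 at the transition state. The optimised structure there has an N3-C7 separation of 2.12 Å in the transition state; the guess of 2.05 Å for N3-C7 was 0.07 Å too short. By both the bond orders and the distances, the transition state lies earlier than the forecaster pictured. The potential approximates ωB97M-V with def2-TZVPD.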